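`Fc1cc(F)cc([C:3](=[CH2:8])[N-:9][N+:2]#[C:7]c2ccccc2)c1`

Note to self, read the drawing closely. C3 carries a phenyl ring with two fluorines, both meta to C3, and is double-bonded to the terminal methylene C8, while C7 carries a plain phenyl ring: `Fc1cc(F)cc([C:3](=[CH2:8])[N-:9][N+:2]#[C:7]c2ccccc2)c1>>Fc1cc(F)cc([C:3]2=[N:9][N:2]=[C:7](c3ccccc3)[CH2:8]2)c1`. As drawn, from left to right, this step is a 1,5-electrocyclisation of an N-vinyl nitrile imine.

The reactant is an open chain of five atoms, running C8, C3, N9, N2, C7, and the two aryl groups hang from it. C8 bears two hydrogens. C3 has three neighbours besides nothing else to count: C8, N9 and the difluorophenyl ring. N9 carries the formal negative charge and has two neighbours, C3 and N2. N2 carries the formal positive charge and is triple-bonded to C7. C7 bears the phenyl ring and has no hydrogen. The two ends of the chain, C8 and C7, are the atoms that have to meet.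

Now the bonds. C7-C8 forms, and this new bond closes a five-membered ring made of C3, N9, N2, C7 and C8. C3-C8 drops to a single bond. N9-C3 rises to a double bond. C7-N2 goes from triple to double as drawn. What is new in the product is that ring, with C8 now a ring methylene between C3 and C7, each aryl group still on its own carbon, and the formal charges gone from N9 and N2.

Geometries from B3LYP-D3(BJ)/def2-SVP; on them electronic energies in the gas phase, barriers from the reactant at its lowest located minimum. 18.4 kcal/mol at B3LYP/def2-SVP, 16.5 kcal/mol at B3LYP-D3(BJ)/def2-SVP: this step's barrier moves by -1.9 kcal/mol between the two. The 100 steps of its class computed alike show -1.5 kcal/mol in the median for that change, eight of ten between -2.0 kcal/mol and -0.7 kcal/mol: this step lies inside that span. Add the class's median to a barrier at B3LYP/def2-SVP: in eight of ten or more of these steps the sum lay within 0.8 kcal/mol of the barrier at B3LYP-D3(BJ)/def2-SVP; on a next step of the class allow for as much. For this step the sum is 16.9 kcal/mol and the barrier at B3LYP-D3(BJ)/def2-SVP 16.5 kcal/mol: 0.4 kcal/mol apart, within the allowance; with nothing added the two barriers lie 1.9 kcal/mol apart; this step is one of the 100 steps counted.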